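`[BH3-:3][NH3+:1].COC[C:7](c1ccc(Br)cc1)=[O:9]>>[BH2:3][NH2:1].COC[C@H:7](c1ccc(Br)cc1)[OH:9]`

`[BH3-:3][NH3+:1].COC[C:7](c1ccncc1)=[O:9]>>[BH2:3][NH2:1].COC[C@@H:7](c1ccncc1)[OH:9]`

The pair shown is made of two reactions of a single class: from left to right as drawn, a transfer of two hydrogens from an amine borane to a carbonyl group each time.

Both the 4-bromophenyl member and the 4-pyridyl member have the same amine borane on the left-hand side, with H1 on N1, H3 on B3 and a single bond joining B3 and N1. Beside it stands a ketone whose carbonyl carbon C7, double-bonded to O9, carries a methoxymethyl group and an aromatic ring. The right-hand side of each reaction holds two molecules: an aminoborane, which has neither H1 nor H3, and a secondary alcohol. Two bonds are new on the right-hand side, O9-H1 and C7-H3, and two are gone, N1-H1 and B3-H3. C7-O9 drops to a single bond. The one group that differs is the aromatic ring: a 4-bromophenyl group in the 4-bromophenyl member, a 4-pyridyl group in the 4-pyridyl member. On both sides of each reaction this group is bonded directly to C7, an atom whose bonds change. The bromine atom of the one ring and the nitrogen atom of the other stand at the ring position opposite that bond.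

Neither the level nor the medium changes: each number is a reaction energy at B3LYP-D3(BJ)/def2-SVP in the gas phase; both reaction energies are defined alike: the difference between the separate, relaxed molecules of the two sides, with the left-hand side subtracted; two reaction energies within 1.0 kcal/mol of each other are too close to call; otherwise the more negative one is named as the lower; the structures of reactants and products were optimised once, at B3LYP-D3(BJ)/def2-SVP, and their harmonic frequencies come from that level too; in the zero-point-corrected energy each molecule's electronic energy is raised by the zero-point energy of its harmonic vibrations. The 4-bromophenyl member has a reaction energy of -19.5 kcal/mol in electronic energy, the 4-pyridyl member one of -21.5 kcal/mol; the two differ by 2.0 kcal/mol, with the 4-pyridyl member the lower. The reaction energies in the zero-point-corrected energy are -18.4 kcal/mol (the 4-bromophenyl member) and -20.3 kcal/mol (the 4-pyridyl member): a difference of 1.9 kcal/mol, and the 4-pyridyl member lies lower. On paper, the 4-pyridyl member's reaction forwards and the 4-bromophenyl member's backwards add up to an exchange, whose energy is the 4-pyridyl member's reaction energy less the 4-bromophenyl member's. The shifts from electronic energy to the zero-point-corrected energy are +1.1 kcal/mol (the 4-bromophenyl member) and +1.2 kcal/mol (the 4-pyridyl member); with its sign, the difference is -2.0 kcal/mol before and -1.9 kcal/mol after the change, 0.1 kcal/mol apart. In this class, where 271 pairs of 249 reactions are counted, 0.2 kcal/mol is the median size of a difference's change, 1.5 kcal/mol that of a reaction energy's shift; in eight pairs out of ten the change is 0.4 kcal/mol or less; 198 pairs can be ranked in electronic energy, and in the zero-point-corrected energy the ranking is unchanged in 186, reversed in none and lost, as too close, in 12; this pair is part of that count. If a further pair from the class is to be judged, the difference in electronic energy is kept as the estimate in the zero-point-corrected energy, with 0.4 kcal/mol either way covering eight cases out of ten; the ranking is kept in 186 of 198 ranked pairs; for a single reaction energy the median shift is 1.5 kcal/mol, two times the difference's 0.2 kcal/mol or more; what is measured is the change of the kind of energy, not the error of the harmonic treatment. For this pair the rule is off by 0.1 kcal/mol, a miss within the 0.4 kcal/mol that covers eight pairs in ten; the 4-pyridyl member stays the lower member, in electronic energy and in the zero-point-corrected energy.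

How often such an estimate holds was counted on some computed cases of the class; for further cases it may hold less often.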